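`C/[N:4]=[CH:8]/[CH:3]=[CH:2]\[O:5][C:7](=O)c1cc(F)cc(F)c1>>C[N:4](/[CH:8]=[CH:3]\[CH:2]=[O:5])[C:7](=O)c1cc(F)cc(F)c1`

`C[Si](C)(C)C[C:7](=O)[O:5]/[CH:2]=[CH:3]\[CH:8]=[N:4]\C>>C[Si](C)(C)C[C:7](=O)[N:4](C)/[CH:8]=[CH:3]\[CH:2]=[O:5]`

The two reactions drawn here belong to one class: read from left to right, each is a 1,5-shift of an acyl group from oxygen to nitrogen.

The single change between the two structures is the group on C7: the 3,5-difluorophenyl member carries there a benzene ring with two fluorine atoms, bonded to C7 through a ring carbon, and the (trimethylsilyl)methyl member carries a methylene carbon whose silicon atom bears three methyl groups. Everything else in the two molecules is the same as drawn. Each reactant is an ester, with C7 as its carbonyl carbon and O5 as the ester oxygen that links C7 to an open chain. From O5 this chain runs through C2, C3 and C8 to N4, with double bonds at C3-C2 and N4-C8, and N4 bears a methyl group.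

In both members N4-C7 forms and O5-C7 breaks. The changed group therefore stands on a reacting atom, C7, the one atom shared by these two bonds, and its attached carbon stays bonded to C7 in reactant and product alike. Along the chain, C8-C3 rises to a double bond and C2-O5 rises to a double bond. N4-C8 drops to a single bond, and C3-C2 drops to a single bond. Each product is a tertiary amide: N4 bears the methyl group, the acyl carbon C7 and the chain carbon C8, and the chain ends at C2 in an aldehyde group, with O5 as its oxygen.

Either member's barrier starts from the reactant at its lowest located minimum; the geometries come from B3LYP-D3(BJ)/def2-SVP for both kinds of energy, the harmonic frequencies from the same level; the level B3LYP-D3(BJ)/def2-SVP and the gas phase hold for every barrier here; gaps of 1.0 kcal/mol or less are left uncalled; a zero-point-corrected energy holds the electronic energy and the zero-point energy of the harmonic vibrations.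

In electronic energy the barrier is 11.7 kcal/mol for the 3,5-difluorophenyl member and 13.7 kcal/mol for the (trimethylsilyl)methyl member, a gap of 2.0 kcal/mol with the 3,5-difluorophenyl member as the lower.

For the 3,5-difluorophenyl member the barrier in the zero-point-corrected energy is 11.5 kcal/mol, for the (trimethylsilyl)methyl member it is 13.4 kcal/mol; between the two lies a gap of 1.9 kcal/mol, the 3,5-difluorophenyl member being the lower.

The change from electronic energy to the zero-point-corrected energy moves the 3,5-difluorophenyl member's barrier by -0.2 kcal/mol and the (trimethylsilyl)methyl member's by -0.3 kcal/mol; the gap between the two, counted as the (trimethylsilyl)methyl member's barrier less the 3,5-difluorophenyl member's, changes from +2.0 kcal/mol to +1.9 kcal/mol, by 0.1 kcal/mol.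

Across 171 counted pairs of 150 reactions in this class, the median size of a barrier's move is 0.2 kcal/mol, that of a gap's move 0.1 kcal/mol; 0.3 kcal/mol or less holds for eight of ten gaps; counted over the 104 pairs whose gap is called in electronic energy: the same order in the zero-point-corrected energy in 100, the other order in none, too close to call in 4; this pair is among those counted.

As for a further pair of this class, carry the gap over from electronic energy to the zero-point-corrected energy unchanged and allow 0.3 kcal/mol, which covers eight cases of ten; a barrier by itself moves by 0.2 kcal/mol in the median, at least twice as far as a gap (0.1 kcal/mol); these numbers are on the change of the kind of energy alone, not on how true the harmonic treatment is.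

For this pair the gap's move is 0.1 kcal/mol: within the 0.3 kcal/mol of eight in ten; the 3,5-difluorophenyl member has the lower barrier in electronic energy and in the zero-point-corrected energy alike: the order holds.

How often such an estimate holds was counted on some computed cases of the class; for further cases it may hold less often.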